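At the reactant end of the path lies `COC(=O)C[C:8]1([O:3][C:5](SC)=[S:6])CC[CH2:4]1`. Its carbocycle has four ring atoms. C8 carries a methylene arm that ends in the methyl ester group, and it also carries the oxygen O3. O3 is joined to C5, and C5 bears the thione sulfur S6 and a methylthio group. C4 is a ring neighbour of C8 and holds the hydrogen H4. The reaction as drawn is `COC(=O)C[C:8]1([O:3][C:5](SC)=[S:6])CC[CH2:4]1>>COC(=O)C[C:8]1=[CH:4]CC1.CS[C:5](=[O:3])[SH:6]`. The step drawn here, read from left to right, is a Chugaev elimination. In the reactant H4 is bonded to C4 and O3 to C8; in the product `CS[C:5](=[O:3])[SH:6]`, the former H4 is bonded to S6 and O3 is double-bonded to C5. The other product, `COC(=O)C[C:8]1=[CH:4]CC1`, keeps the ring of four atoms and carries a double bond between C4 and C8. H4-S6 forms; H4-C4 and C8-O3 break. C4-C8 rises to a double bond, O3-C5 rises to a double bond, and C5-S6 drops to a single bond. At the transition state H4, C4, C8, O3, C5 and S6 form a ring of six atoms.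

Two conventions apply from here on. The level is B3LYP-D3(BJ)/def2-SVP in the gas phase, the energies are given in electronic energy and a barrier is counted from the minimum at the reactant end of the path, unless something else is named. Bond orders are Wiberg bond orders in the IAO basis. The bonds to look at on the path are C8-O3, which joins the ring to O3, and the two bonds to H4, namely H4-C4 and H4-S6. The point at 23% of the stretch of the path in which the bonds change has an electronic energy at B3LYP-D3(BJ)/def2-SVP in the gas phase of 19.7 kcal/mol above the minimum at the reactant end of the path, with 2.19 Å for H4-S6 (bond order 0.07), 1.10 Å for H4-C4 (0.86), 1.84 Å for C8-O3 (0.59).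

Where does the transition state lie? The transition state lies at 58% of the stretch of the path in which the bonds change. The climb comes out as a 27.1 kcal/mol barrier in electronic energy above the minimum at the reactant end of the path at B3LYP-D3(BJ)/def2-SVP in the gas phase. Beside it stands a 34.5 kcal/mol barrier in electronic energy above the minimum at the reactant end of the path at ωB97M-V/def2-TZVP//B3LYP-D3(BJ)/def2-SVP in the gas phase. How far have the bond changes come at that place? Judged by how far the bond changes have come at the transition state, 45% on average (under 40% early, over 60% late), the transition state is central; the per cent of the stretch says where it lies on the way, which is another measure. Which of the three drawn bonds has come the most at the transition state? C8-O3 is further along than H4-S6 at the transition state, and C8-O3 is further along than H4-C4 at the transition state. And the two bonds to H4? H4-C4 and H4-S6 are about equally far along at the transition state.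

Do the bonds change together or one after the other? Along the path H4-C4 lags behind C8-O3, and along the path H4-C4 and H4-S6 change together. The path runs in one stage. Along the stretch the three bonds can be placed by one mark each: C8-O3 reaches half of its change at 37% of the stretch of the path in which the bonds change, H4-C4 reaches half of its change at 69% of that stretch, and H4-S6 reaches half of its change at 70% of that stretch.

Then the bond to look at is H4-S6, now with H4-C4 beside it. The point at 74% of the stretch of the path in which the bonds change has an electronic energy at B3LYP-D3(BJ)/def2-SVP in the gas phase of 23.9 kcal/mol above the minimum at the reactant end of the path, with 1.57 Å for H4-S6 (bond order 0.61), 1.49 Å for H4-C4 (0.31), 2.32 Å for C8-O3 (0.08). The path goes on beyond the point at 74% of that stretch: the energy there is still 16.6 kcal/mol above the minimum at the product end of the path. The calculation gives a reaction energy that comes to 7.3 kcal/mol in electronic energy between the minima at the two ends of the path at B3LYP-D3(BJ)/def2-SVP in the gas phase.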